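Bonds to make and break in `O=C[C:6]1=[C:9](Cl)[C@H:4]2CC[C@@H:8]1[C:1]2=[O:7]>>O=C[C:6]1=[CH:8]CC[CH:4]=[C:9]1Cl.[C-:1]#[O+:7]`: C4-C1 and C8-C1 break, and every other change is a change of order between atoms already joined.

As drawn, from left to right, this step is a cheletropic loss of carbon monoxide from a cyclic ketone to a diene.

Left side, one molecule: `O=C[C:6]1=[C:9](Cl)[C@H:4]2CC[C@@H:8]1[C:1]2=[O:7]`, a bridged bicyclic ketone. Its six-membered carbon ring runs C6, C9, C4, two methylene carbons, C8, and back to C6. The carbonyl carbon C1 spans C4 and C8 as a one-atom bridge, with O7 on it. C6 and C9 share the ring's double bond; C6 carries a formyl group and C9 a chlorine atom. C4 and C8, the two ring atoms bonded to C1, each carry one hydrogen and each have a methylene carbon as a neighbour.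

Right side, two molecules: the six-membered ring diene `O=C[C:6]1=[CH:8]CC[CH:4]=[C:9]1Cl` and carbon monoxide, `[C-:1]#[O+:7]`. Carbon monoxide takes C1 and O7 from the ketone, and every other atom ends up in the diene. There C4-C9 rises to a double bond, C6-C8 rises to a double bond, and C9-C6 between them drops to a single bond. C1-O7, double in the ketone, is drawn triple in carbon monoxide, with a formal negative charge on C1 and a formal positive charge on O7.

Reaction energies are differences between the separate, relaxed molecules of the two sides; only the level of the energy changes: the geometries are those of B3LYP-D3(BJ)/def2-SVP; the comparison is of electronic energies in the gas phase. This step's reaction energy reads 12.5 kcal/mol at B3LYP-D3(BJ)/def2-SVP and 7.4 kcal/mol at B3LYP-D3(BJ)/def2-TZVP; that is a shift of -5.1 kcal/mol. In this class, with 454 steps counted, shifts run from -6.9 kcal/mol to -5.6 kcal/mol in eight cases of ten, with a median of -6.3 kcal/mol; this step, one of those counted, lies over that span. With a further step of this class in hand, the estimate of the reaction energy at B3LYP-D3(BJ)/def2-TZVP is the value at B3LYP-D3(BJ)/def2-SVP less 6.3 kcal/mol; the margin is 0.7 kcal/mol, that span's farthest reach from its median; the margin is on the shift between the two levels alone, not on how accurate either level is. On this step: 12.5 kcal/mol less 6.3 kcal/mol gives 6.2 kcal/mol, where B3LYP-D3(BJ)/def2-TZVP gives 7.4 kcal/mol; the difference, 1.2 kcal/mol, is outside the margin.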